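In the reaction `c1cc[n:7]cc1.Clc1ccc([C:3](=[O:6])[O:9][OH:4])cc1>>c1cc[n+:7]([O-:4])cc1.Clc1ccc([C:3]([OH:6])=[O:9])cc1`, N7-O4 forms, H4-O6 forms, O4-H4 breaks and O4-O9 breaks. As drawn, from left to right, this step is an oxidation of a pyridine at nitrogen to its N-oxide by a peracid. On the left stands pyridine, a six-membered ring of five carbons and the nitrogen N7. N7 is bonded to two ring carbons and carries no hydrogen and no formal charge, and the ring bears no substituent. The other reactant is a peracid: a benzene ring carries a chlorine on one carbon and, on the carbon para to it, the carbonyl carbon C3. C3 is double-bonded to O6 and single-bonded to O9. O9 is joined to O4, and O4 bears H4, the one hydrogen on oxygen in either reactant. O4 passes from O9 to N7: O4-O9 is lost and N7-O4 forms. H4 passes from O4 to O6: O4-H4 is lost and H4-O6 forms. O9-C3 rises to a double bond and C3-O6 drops to a single bond. On the right stand two molecules. One is pyridine N-oxide, where O4 is bonded to N7 alone; N7 bears a formal positive charge and O4 a formal negative charge. The other is para-chlorobenzoic acid, a carboxylic acid whose hydroxyl group is O6 with the former H4 and whose carbonyl oxygen is O9. Electronic energies in the gas phase are used throughout; a reaction energy is the difference between the separate, relaxed molecules of the two sides; the two levels differ in how the energy is computed, not in the structures: the geometries are those of B3LYP-D3(BJ)/def2-SVP. This step's reaction energy is -26.9 kcal/mol at B3LYP-D3(BJ)/def2-SVP and -26.0 kcal/mol at B3LYP-D3(BJ)/def2-TZVP; that is a shift of +0.9 kcal/mol. Among the 58 steps counted for this class, shifts run from +0.8 kcal/mol to +1.5 kcal/mol in eight cases of ten, with a median of +0.9 kcal/mol; this step, one of those counted, lies inside that span. For a further step of this class, its reaction energy at B3LYP-D3(BJ)/def2-SVP plus 0.9 kcal/mol stands for the one at B3LYP-D3(BJ)/def2-TZVP, usually to within 0.6 kcal/mol, that span's farthest reach from its median; what the margin covers is the shift's spread among the counted steps, not the error of either level. Worked on this step, -26.9 kcal/mol plus 0.9 kcal/mol makes -26.0 kcal/mol: the value at B3LYP-D3(BJ)/def2-TZVP, to the tenth.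

How often such an estimate holds was counted on some computed cases of the class; for further cases it may hold less often.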